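Bonds to make and break, read by label off `CCCc1cc[n:1][c:6]([N:5]=[N+:4]=[N-:3])c1>>CCCc1cc[n:1]2[c:6](c1)[n:5][n:4][n:3]2`. As drawn, from left to right, this step is an azide-tetrazole ring closure. N1-N3 is the one new bond, and the drawing marks none as breaking. The reactant is a pyridine with N1 as its ring nitrogen; N1 has two ring neighbours, C6 and a ring carbon bearing hydrogen, and carries nothing further. C6 holds the azide group through N5, and the chain runs N5, N4, N3, with a formal plus on N4 and a formal minus on the terminal N3, which is bonded to N4 alone. A propyl group stands on the ring carbon para to N1. In the product N1 has three bonded neighbours and the drawing carries no formal charges. A five-membered ring of four nitrogens and one carbon is fused to the six-membered ring, with N1 and C6 as the shared atoms. C6-N5, a single bond in the reactant, gains double-bond character. Each barrier stands above the reactant at its lowest located minimum; the barriers told here are electronic energies, all at B3LYP-D3(BJ)/def2-SVP; the structures are the gas-phase ones throughout, and a solvent model is laid on them in single-point calculations. In the gas phase this step's barrier is 20.3 kcal/mol; in a conductor-like polarizable continuum model of acetonitrile it is 18.8 kcal/mol, and the shift is -1.5 kcal/mol. Among the steps counted for the class, 414 in all, eight of ten shifts lie from -1.8 kcal/mol to -0.5 kcal/mol, around a median of -1.2 kcal/mol; this step, itself counted, lies within that span. For a further step that belongs to this class, the class's rule gives that step's barrier in the conductor-like model of acetonitrile as the one in the gas phase less 1.2 kcal/mol, plus or minus 0.7 kcal/mol, the span's greatest distance from the median; the margin is as wide as the shift scatters in the class and says nothing of a model's accuracy; at 0.7 kcal/mol the margin is over half of the median's 1.2 kcal/mol: the rule says which way the barrier shifts rather than how far. This step's barrier by the rule is 20.3 kcal/mol less 1.2 kcal/mol, which is 19.1 kcal/mol; the barrier computed in the conductor-like model of acetonitrile is 18.8 kcal/mol; the two lie 0.3 kcal/mol apart, inside the margin; with nothing taken off the gap would be 1.5 kcal/mol.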